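`FC(F)(F)c1cccc(/[CH:1]=[CH:4]/[CH2:9][Si:7](F)(F)F)c1>>FC(F)(F)c1cccc([C@@H:1]([CH:4]=[CH2:9])[Si:7](F)(F)F)c1`

`CC(C)(C)/[CH:1]=[CH:4]/[CH2:9][Si:7](F)(F)F>>CC(C)(C)[C@H:1]([CH:4]=[CH2:9])[Si:7](F)(F)F`

The pair shown is made of two reactions of a single class: from left to right as drawn, a 1,3-silyl shift of an allylsilane each time.

One change separates the two structures: the group on C1. In the 3-(trifluoromethyl)phenyl member, C1 carries a benzene ring through a ring carbon, and the trifluoromethyl group stands meta to that ring carbon. In the tert-butyl member, C1 carries the quaternary carbon of a tert-butyl group. Left-hand side of both: an open chain with C1 double-bonded to C4, C4 singly bonded to the methylene carbon C9, and C9 bonded to Si7, a silicon with three fluorines on it. Right-hand side of both: Si7 is bonded to C1, and C4 and C9 make up a terminal vinyl group on C1. C1 is now a stereocentre, drawn as one configuration. New on the right: Si7-C1, the bond that forms. Gone from the left: Si7-C9, the bond that breaks. Between the carbons, C4-C1 drops to a single bond and C9-C4 rises to a double bond. Note to self on position: the changed group is attached directly to C1 on both sides, so it stands on an atom whose bonds change, at one end of Si7-C1 and of C4-C1. C9, the carbon that parts from Si7, is two bonds from C1.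

A reaction energy is, for both members, the difference between the reactant and the product, each at its lowest located minimum, left-hand side subtracted from right-hand side; lower means further towards the negative; at 1.0 kcal/mol or less apart, two reaction energies are too close to call; the structures of reactants and products were optimised once, at B3LYP-D3(BJ)/def2-SVP, and both levels use them; neither the kind of energy nor the medium changes: each number is an electronic reaction energy in the gas phase.

For the reaction energy at B3LYP-D3(BJ)/def2-SVP the calculation returns 6.0 kcal/mol for the 3-(trifluoromethyl)phenyl member and 2.1 kcal/mol for the tert-butyl member, so that the tert-butyl member lies 3.9 kcal/mol lower.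

At B3LYP-D3(BJ)/def2-TZVP, 7.1 kcal/mol is computed as the reaction energy of the 3-(trifluoromethyl)phenyl member, 4.3 kcal/mol as that of the tert-butyl member, so that the tert-butyl member lies 2.8 kcal/mol lower.

Run the tert-butyl member's reaction forwards and the 3-(trifluoromethyl)phenyl member's backwards, on paper: the energy of that exchange is the tert-butyl member's reaction energy less the 3-(trifluoromethyl)phenyl member's.

Between B3LYP-D3(BJ)/def2-SVP and B3LYP-D3(BJ)/def2-TZVP the shifts in reaction energy are +1.1 kcal/mol for the 3-(trifluoromethyl)phenyl member, +2.2 kcal/mol for the tert-butyl member; the difference between the two changes by 1.1 kcal/mol, from -3.9 kcal/mol to -2.8 kcal/mol.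

The count for this class covers 245 pairs built from 186 reactions: 0.4 kcal/mol is the median size of a difference's change, 0.5 kcal/mol that of a reaction energy's shift; in eight pairs out of ten the change is 0.8 kcal/mol or less; of 137 pairs with a lower member at B3LYP-D3(BJ)/def2-SVP, that member is still the lower at B3LYP-D3(BJ)/def2-TZVP in 110, the other one in none, and the call is too close in 27; that count includes this pair.

On a further pair from this class, estimate the difference at B3LYP-D3(BJ)/def2-TZVP by the one at B3LYP-D3(BJ)/def2-SVP; eight times out of ten the two lie within 0.8 kcal/mol; of the 137 ranked pairs the ranking survives in 110; one reaction energy alone shifts by 0.5 kcal/mol in the median, more than the 0.4 kcal/mol of a difference but short of double; what is measured is the change of level, not the error of either level.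

Carried over unchanged, this pair's difference would be off by 1.1 kcal/mol, outside the 0.8 kcal/mol allowed; at B3LYP-D3(BJ)/def2-SVP as at B3LYP-D3(BJ)/def2-TZVP, the lower reaction energy belongs to the tert-butyl member.

How often such an estimate holds was counted on some computed cases of the class; for further cases it may hold less often.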